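Which bonds change in the step `n1c2c(sc1-c1[c:4]c(N(C(c3c(Cl)cc(c(c3)[N+](=O)[O-])N3CCN(C)CC3)=O)C[CH:2]=[CH2:1])c(OC)cc1)cccc2>>c12c(OC)ccc([c:4]2[C@@H:2]([CH2:1])CN1C(c1c(Cl)cc(c(c1)[N+](=O)[O-])N1CCN(C)CC1)=O)-c1nc2ccccc2s1`, how does the transition state look, and what is the barrier?

C4 is the ring carbon with the open valence. One of its neighbours carries the benzothiazole group and the other carries the amide nitrogen. That nitrogen also bears the chloroaryl carbonyl group and the allyl group, whose internal carbon is C2 and whose terminal carbon is C1. The methoxy group sits on the ring next to the nitrogen-bearing carbon.

The change drawn is a closure of a five-membered ring by an aryl radical on an allyl group.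

C2-C4 forms and C1-C2 drops to a single bond. The product carries the open valence on C1.

The forecaster reasoned that the radical at C4 would be very reactive, with its unpaired electron in an in-plane orbital. It reasoned that trading the weak alkene pi bond for a strong carbon-carbon sigma bond would be strongly exothermic. The forecaster concluded that the transition state should be early and the intrinsic barrier small. The forecaster thought that freezing the allyl rotors would add some cost in free energy. An early transition state should leave the forming C2-C4 bond long, while the tether of the ring closure should keep it slightly shorter than in an intermolecular addition.

The optimised reactant shows C1-C2 at 1.32 Å in the path's first minimum. The saddle point has C2-C4 at 2.26 Å at the saddle point, beside C1-C2 of length 1.35 Å at the saddle point. The forecast of 2.30 Å for C2-C4 turned out 0.04 Å too long. The optimised product has C2-C4 measuring 1.52 Å at the path's product end, beside C1-C2 of length 1.48 Å at the path's end.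

For the energies, gas-phase free energy (1 atm, 298 K, Grimme's treatment of low modes) is meant, counted from the reactant-side minimum. The neural network potential OrbMol v2 supplied both energies and geometries. The closure carries a 4.3 kcal/mol barrier. The blind guess of 6.0 kcal/mol for the barrier turned out 1.7 kcal/mol too high. The energy balance of the step is a reaction energy of -29.0 kcal/mol, from start to end of the path. The path began from one starting conformer. The potential aims to copy ωB97M-V with def2-TZVPD.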